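I read the bonds straight off the drawing: `CO[C:4]([CH:3]=[CH2:6])=[CH2:7].C1CC1[C:5](C1CC1)=[S:9]>>CO[C:4]1=[CH:3][CH2:6][S:9][C:5](C2CC2)(C2CC2)[CH2:7]1`. I need two new bonds: C7-C5 forms, and C6-S9 forms. Every old link stays in place as at least a single bond. C5-S9 drops to a single bond. C7-C4 drops to a single bond. C3-C6 drops to a single bond. C4-C3 rises to a double bond. C7 ends up joined to C5 and C6 ends up joined to S9, so a ring of six atoms closes in the drawn product. The methoxy group stays on C4, and both cyclopropyl rings stay on C5. As drawn, from left to right, this step is a hetero-Diels-Alder reaction of a diene with a thiocarbonyl compound.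

I have one set of structures to work with: the saddle point and the minima on both sides, optimised at B3LYP-D3(BJ)/def2-SVP in the gas phase. Every other level is a single point on those structures. So I have three questions. How high is the barrier at each level? What reaction energy does each level give? How far does each barrier stand from the value at the geometry's own level? One convention for what comes: unless the sentence names something else, read every energy as electronic energy at B3LYP-D3(BJ)/def2-SVP in the gas phase and every barrier as measured from the separated molecules.

I start at the level of the optimisation, where the calculation arrives at a barrier that comes to 8.7 kcal/mol above the separated molecules, in electronic energy at B3LYP-D3(BJ)/def2-SVP in the gas phase. Now the single points, one name after another. The next level yields a barrier that comes to 22.5 kcal/mol above the separated molecules, in electronic energy at B3LYP/6-31G(d)//B3LYP-D3(BJ)/def2-SVP in the gas phase. I keep that name, change the basis set, and get a barrier that comes to 22.0 kcal/mol above the separated molecules, in electronic energy at B3LYP/def2-SVP//B3LYP-D3(BJ)/def2-SVP in the gas phase. Back to the name of the geometry's level, with another basis set, I find a barrier that comes to 13.2 kcal/mol above the separated molecules, in electronic energy at B3LYP-D3(BJ)/def2-TZVP//B3LYP-D3(BJ)/def2-SVP in the gas phase. A new name brings a barrier that comes to 13.7 kcal/mol above the separated molecules, in electronic energy at M06-2X/6-311+G(d,p)//B3LYP-D3(BJ)/def2-SVP in the gas phase. The last one returns a barrier that comes to 13.0 kcal/mol above the separated molecules, in electronic energy at ωB97X-D/def2-SVP//B3LYP-D3(BJ)/def2-SVP in the gas phase.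

Now the other end of the step, the drawn product against the two reactants. I begin again at the geometry's own level, with a reaction energy of -28.2 kcal/mol between the separate, relaxed molecules of the two sides, in electronic energy at B3LYP-D3(BJ)/def2-SVP in the gas phase. The next entry is a reaction energy of -16.1 kcal/mol between the separate, relaxed molecules of the two sides, in electronic energy at B3LYP/6-31G(d)//B3LYP-D3(BJ)/def2-SVP in the gas phase. Its partner has a reaction energy of -16.9 kcal/mol between the separate, relaxed molecules of the two sides, in electronic energy at B3LYP/def2-SVP//B3LYP-D3(BJ)/def2-SVP in the gas phase. I move on to a reaction energy of -22.7 kcal/mol between the separate, relaxed molecules of the two sides, in electronic energy at B3LYP-D3(BJ)/def2-TZVP//B3LYP-D3(BJ)/def2-SVP in the gas phase. Then I note a reaction energy of -30.6 kcal/mol between the separate, relaxed molecules of the two sides, in electronic energy at M06-2X/6-311+G(d,p)//B3LYP-D3(BJ)/def2-SVP in the gas phase. I finish this round with a reaction energy of -35.1 kcal/mol between the separate, relaxed molecules of the two sides, in electronic energy at ωB97X-D/def2-SVP//B3LYP-D3(BJ)/def2-SVP in the gas phase.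

That leaves the third question, and I go through the levels in the same order. I take the shifts one at a time. For the opening single point, with B3LYP-D3(BJ)/def2-SVP as the reference, B3LYP/6-31G(d)//B3LYP-D3(BJ)/def2-SVP gives a barrier, counted from the separated molecules, that is 13.8 kcal/mol higher, in electronic energy in the gas phase. For its partner, with B3LYP-D3(BJ)/def2-SVP as the reference, B3LYP/def2-SVP//B3LYP-D3(BJ)/def2-SVP gives a barrier, counted from the separated molecules, that is 13.3 kcal/mol higher, in electronic energy in the gas phase. For the next basis set, with B3LYP-D3(BJ)/def2-SVP as the reference, B3LYP-D3(BJ)/def2-TZVP//B3LYP-D3(BJ)/def2-SVP gives a barrier, counted from the separated molecules, that is 4.5 kcal/mol higher, in electronic energy in the gas phase. Then, with B3LYP-D3(BJ)/def2-SVP as the reference, M06-2X/6-311+G(d,p)//B3LYP-D3(BJ)/def2-SVP gives a barrier, counted from the separated molecules, that is 5.0 kcal/mol higher, in electronic energy in the gas phase. And for the final level, with B3LYP-D3(BJ)/def2-SVP as the reference, ωB97X-D/def2-SVP//B3LYP-D3(BJ)/def2-SVP gives a barrier, counted from the separated molecules, that is 4.3 kcal/mol higher, in electronic energy in the gas phase.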